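`[CH:8]#[N+:5][O-:1].FC(F)(F)Oc1ccc([C:9]#[N:2])cc1`

What happens to this ring-forming step when the hydrogen on C8 is swapped for a chlorine?

The single change is the group on C8: the hydrogen member has a hydrogen there, the chloro member a chlorine, and nothing else differs. Let us begin with the two reactions as drawn, the hydrogen member `[CH:8]#[N+:5][O-:1].FC(F)(F)Oc1ccc([C:9]#[N:2])cc1>>FC(F)(F)Oc1ccc(-[c:9]2[o:1][n:5][cH:8][n:2]2)cc1` and the chloro member `Cl[C:8]#[N+:5][O-:1].FC(F)(F)Oc1ccc([C:9]#[N:2])cc1>>FC(F)(F)Oc1ccc(-[c:9]2[o:1][n:5][c:8](Cl)[n:2]2)cc1`.

Read them slowly. In the small reagent, `[CH:8]#[N+:5][O-:1]` or `[O-:1][N+:5]#[C:8]Cl`, C8 is triple-bonded to N5, and N5 carries O1. The partner in both reactions is `[N:2]#[C:9]c1ccc(OC(F)(F)F)cc1`, where C9 is triple-bonded to N2 and stands on a benzene ring, opposite the trifluoromethoxy group. On the product side, C8-N2 is a new bond and O1-C9 is a new bond. The atoms C9, O1, N5, C8 and N2 now make up a ring of five atoms.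

Now place the change. The group stands on C8. C8 is itself a reacting atom, one end of the new bond C8-N2. That leaves us with some open questions. What does the chlorine do to the barrier? What do the two transition states look like, bond by bond? Where does each reaction end?

Take the barrier to begin with, and here is how the energies are counted: barriers are counted from the separated molecules; unless something else is named they are given in electronic energy, in the gas phase, at ωB97M-V/def2-TZVP//B3LYP-D3(BJ)/def2-SVP. Between the two reactions, going from the hydrogen member to the chloro member lowers the barrier in electronic energy above the separated molecules at ωB97M-V/def2-TZVP//B3LYP-D3(BJ)/def2-SVP in the gas phase by 5.3 kcal/mol, from 15.5 kcal/mol to 10.2 kcal/mol.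

Next, the transition states. For talk of how far a bond has come, we need one definition: by bond order is meant the Wiberg bond order in the IAO basis, at B3LYP-D3(BJ)/def2-SVP. The bond to ask about next is C8-N2, on the atom that carries the change. Then comes O1-C9, at the oxygen end of the reagent. How far has each of them come at the saddle point, in each member? In the calculation, the two members are about the same in the mean share of their change in bond order that the two forming bonds have made, the share of its change in bond order that C8-N2 has made and the share of its change in bond order that O1-C9 has made, all at the transition state.

And where does the saddle point lie along the path? Here, the transition state is early in both members.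

How evenly do the bonds change? The hydrogen member shows a synchronicity of 0.75 at the transition state of the hydrogen member, and the chloro member shows a synchronicity of 0.80 at the transition state of the chloro member.

Where does the step end? For the two products, the reaction energy in electronic energy between the separate, relaxed molecules of the two sides at ωB97M-V/def2-TZVP//B3LYP-D3(BJ)/def2-SVP in the gas phase for the chloro member, -70.6 kcal/mol, is lower than that for the hydrogen member, -60.8 kcal/mol.

A second pair of barriers stands beside the first, and you can compare the two pairs yourself: the barrier in electronic energy above the separated molecules at B3LYP-D3(BJ)/def2-SVP in the gas phase for the chloro member, 6.5 kcal/mol, is lower than that for the hydrogen member, 11.8 kcal/mol.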